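Here is our structure on the board: `[H]/N=c1\[c:4]([C:7]#N)[c:10](-[c:6]2[c:9]([O:3]C)cc(OC)c[cH:8]2)[cH:1]c(-c2ccc(cc2)Br)[nH]1`. We begin at the bromine, which sits on a benzene ring. That ring joins a six-membered ring holding one ring nitrogen, and this central ring also carries an imino group and a cyano group. Walking round through C1 we reach C10, and C10-C6 leads out to a second benzene ring bearing two methoxy groups. This is the bond we turn. What happens here is the passage of two joined aromatic rings through one plane. Next to the axis, C4 bears a cyano group, C1 bears a hydrogen, C9 bears a methoxy group and C8 bears a hydrogen. Behind the geometries and energies stands OrbMol v2 (a neural network potential).

The forecaster saw that each ring offered one substituted ortho position and one carrying only hydrogen, and judged this flat form the easier of the two planar arrangements, with the cyano group and the methoxy oxygen on opposite sides. The cyano group looked slim, yet its C7 sat firmly in the path of H8, and that contact was counted as a real cost. The oxygen O3 seemed small, with its methyl free to point away, so its meeting with H1 was judged tight but faintly attractive through weak electrostatics. Both rings were thought able to ease the load by splaying the exocyclic bonds outward and opening the angles at C10 and C6. Flattening also promised to recover some overlap, with the electron-rich ring donating into the cyano-bearing acceptor ring, and that trimmed the barrier a little. The forecaster started from the cost of an unsubstituted biaryl, added a charge for the opposite ortho contacts, and committed to the sum. The start was pictured as strongly twisted but short of perpendicular, with conjugation still holding some overlap.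

Now we open the calculation. The potential imitates ωB97M-V in def2-TZVPD. We follow the path atom by atom. At the transition state C4 faces C8 and C1 faces C9. The twist about C10-C6 goes from about 55° through 0° in the transition state to about 55°. The forecast of 55° for the twist at the start met the computed value. The dihedral angle C4-C10-C6-C9 measures 180° at the saddle. In the first minimum C10-C6 is 1.48 Å, at the saddle point 1.50 Å, in the second minimum 1.48 Å. In the first minimum the angle C4-C10-C6 is 121°, at the transition state 125°, in the second minimum 121°. Where C4 passes C8, C7···H8 closes to 2.05 Å in the transition state. Where C1 passes C9, H1···O3 closes to 1.94 Å at the saddle point.

We turn to the energies. Barriers start from the starting minimum, as gas-phase electronic energy, unless said otherwise. Over the top we pay a 9.6 kcal/mol barrier in electronic energy. The path was traced from one initial conformer. For the barrier in electronic energy the guess came to 6.5 kcal/mol, 3.1 kcal/mol too low. We then read 10.8 kcal/mol as the free energy of activation at 298 K (Grimme's treatment of low modes). The end minus the start is 0.2 kcal/mol in electronic energy, too little to call one the lower. In free energy at 298 K the end lies at 0.3 kcal/mol against the start. A second flat form, C4 beside C9, was left out.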